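`Fc1cccc([CH2:3][OH:6])c1.C[N:4]=[CH2:1]`

C3 is bonded to a benzene ring that carries a fluorine in the meta position, to the hydroxyl oxygen O6 with its hydrogen H6, and to two hydrogens, one of them H3. C1 is a methylene end with a double bond to N4, and N4 bears a methyl group. The step as drawn is `Fc1cccc([CH2:3][OH:6])c1.C[N:4]=[CH2:1]>>Fc1cccc([CH:3]=[O:6])c1.C[NH:4][CH3:1]`. As drawn, from left to right, this step is an uncatalysed transfer of two hydrogens from an alcohol to an imine.

Which bonds must change? H3 leaves C3 for C1, and H6 leaves O6 for N4. H3-C3 and O6-H6 break, while H3-C1 and H6-N4 form. C3-O6 rises to a double bond and C1-N4 drops to a single bond.

Which way should the energy go? The forecaster reasoned that reducing a carbon-nitrogen double bond would pay more than reducing a carbonyl group. It reasoned that conjugation of the new aldehyde with the ring would help the product side further. The forecaster judged the meta fluorine too remote to change this much. The step should then run downhill.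

How hard should the climb be? The forecaster reasoned that moving a hydride and a proton with no metal or acid would demand charge separation. It expected C3 to build carbocation character as H3 departs. The forecaster expected the meta fluorine to destabilise that charge slightly and push the barrier up. The forecaster judged that the imine nitrogen and carbon would accept the two hydrogens reasonably well. It concluded that the transfer would still be intrinsically slow.

How high is the saddle point? Here the level is ωB97M-V/def2-TZVP//B3LYP-D3(BJ)/def2-SVP in the gas phase, energies are told in electronic energy and a barrier is measured from the separated molecules, save where something else is named. The calculation gives a barrier that comes to 26.7 kcal/mol above the separated molecules, in electronic energy at ωB97M-V/def2-TZVP//B3LYP-D3(BJ)/def2-SVP in the gas phase. The blind forecast of 33.0 kcal/mol for the barrier in electronic energy above the separated molecules at ωB97M-V/def2-TZVP//B3LYP-D3(BJ)/def2-SVP in the gas phase lies 6.3 kcal/mol over the calculated value.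

From which zero is that climb counted? The separated molecules are one zero, and the complex of the two partners at the reactant end of the path is another. With the complex as zero, the same saddle point carries a barrier that comes to 35.9 kcal/mol above the complex of the two partners, in electronic energy at ωB97M-V/def2-TZVP//B3LYP-D3(BJ)/def2-SVP in the gas phase.

How far apart do the two zeros lie? Counted from the complex of the two partners the barrier in electronic energy at B3LYP-D3(BJ)/def2-SVP in the gas phase is 13.2 kcal/mol higher than counted from the separated molecules. One caution: in a basis of this size each partner borrows the other's basis functions once the two are close, which lowers the complex and the transition state by a few kcal/mol against the separated molecules (basis-set superposition).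

What does the level do to the number? Level after level on the same structures (the saddle point and the minima on both sides, from B3LYP-D3(BJ)/def2-SVP), the barrier in electronic energy above the separated molecules in the gas phase reads 15.6 kcal/mol at B3LYP-D3(BJ)/def2-SVP, 17.7 kcal/mol at B3LYP-D3(BJ)/6-31G(d), 18.1 kcal/mol at PBE0-D3(BJ)/def2-TZVP, 24.0 kcal/mol at ωB97X-D/6-311+G(d,p) and 26.7 kcal/mol at ωB97M-V/def2-TZVP. Each of these can be read against the level of the geometries. Taken alone, going from B3LYP-D3(BJ)/def2-SVP to B3LYP-D3(BJ)/6-31G(d)//B3LYP-D3(BJ)/def2-SVP, in electronic energy in the gas phase, raises the barrier, counted from the separated molecules, by 2.1 kcal/mol. Next, going from B3LYP-D3(BJ)/def2-SVP to PBE0-D3(BJ)/def2-TZVP//B3LYP-D3(BJ)/def2-SVP, in electronic energy in the gas phase, raises the barrier, counted from the separated molecules, by 2.5 kcal/mol. Last, going from B3LYP-D3(BJ)/def2-SVP to ωB97X-D/6-311+G(d,p)//B3LYP-D3(BJ)/def2-SVP, in electronic energy in the gas phase, raises the barrier, counted from the separated molecules, by 8.4 kcal/mol.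

Where does the step lead? The calculation finds a -4.1 kcal/mol reaction energy between the minima at the two ends of the path, in electronic energy at ωB97M-V/def2-TZVP//B3LYP-D3(BJ)/def2-SVP in the gas phase. The same path shows a -5.1 kcal/mol reaction energy between the minima at the two ends of the path, in electronic energy at B3LYP-D3(BJ)/def2-SVP in the gas phase. The two sides show a -9.6 kcal/mol reaction energy between the separate, relaxed molecules of the two sides, in electronic energy at ωB97M-V/def2-TZVP//B3LYP-D3(BJ)/def2-SVP in the gas phase. The blind forecast of -8.0 kcal/mol for the reaction energy in electronic energy between the separate, relaxed molecules of the two sides at ωB97M-V/def2-TZVP//B3LYP-D3(BJ)/def2-SVP in the gas phase lies 1.6 kcal/mol over the calculated value and counts as a hit.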